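Bonds to make and break in `Brc1ccc(-[c:11]2[cH:6]cc[c:8]([O:3][CH2:9][CH:10]=[CH2:4])[cH:2]2)cc1>>Brc1ccc([C:11]2=[CH:6]C=C[C:8](=[O:3])[C@H:2]2[CH2:4][CH:10]=[CH2:9])cc1`: C2-C4 forms and O3-C9 breaks. Every other change in the step is a change of bond order. The reactant is an aryl allyl ether. O3 is bonded to ring carbon C8 and carries the allyl chain: C9 is the methylene on oxygen, C10 the internal alkene carbon, C4 the terminal methylene. C2 is the ring carbon between C8 and C11, and it bears a hydrogen. C11 carries the bromophenyl group, and its other ring neighbour is C6, which also bears a hydrogen.

Walk from C2 through C8, O3, C9 and C10 to C4: that is a chain of six atoms, and the new bond joins its two ends. Along that chain C2-C8 drops to a single bond, C8-O3 rises to a double bond, C9-C10 rises to a double bond and C10-C4 drops to a single bond. Beyond the chain, C11-C2 drops to a single bond and C6-C11 rises to a double bond. So the product ring is a cyclohexadienone: O3 is a carbonyl oxygen on C8, and C2 is a saturated ring carbon, a stereocentre as drawn, bearing its hydrogen and the allyl chain. The chain now hangs on C4, and C9 is its terminal methylene, so the two ends of the allyl unit have swapped roles. C11 keeps the bromophenyl group, and none of the bonds of that ring changes. All of this belongs to the same step. At the saddle point C2, C8, O3, C9, C10 and C4 form a ring of six atoms, a chair, and C11-C2 and C6-C11 lie outside it. How high is the barrier to that chair?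

Each number in a solvent rests on single points at the gas-phase geometries, in electronic energy at B3LYP-D3(BJ)/def2-SVP, and is set against the gas phase; the barrier is counted from the minimum at the reactant end of the path; up to 0.5 kcal/mol counts as about the same. For this step the calculation finds a barrier of 32.8 kcal/mol in the gas phase. In the conductor-like model acetonitrile lowers the barrier by 1.6 kcal/mol and toluene lowers it by 0.9 kcal/mol. In SMD acetonitrile lowers the barrier by 1.0 kcal/mol and toluene lowers it by 0.4 kcal/mol: the second counts as about the same as in the gas phase. For acetonitrile SMD leaves the barrier 0.6 kcal/mol above the conductor-like model's, the larger of the two gaps between the models.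

Charges are IAO charges. The labelled atoms are the ring carbons C2, C6, C8 and C11, the oxygen O3 and the allyl carbons C4, C9 and C10, and the bonds that change at them are C2-C4, O3-C9, C8-O3, C9-C10, C2-C8, C10-C4, C11-C2 and C6-C11. At the transition state the labelled atoms bear 0.20 e more charge, signs aside, than at the reactant end of the path. Take 100 steps computed alike whose labelled atoms bear over 0.10 e more charge, signs aside, at the transition state: acetonitrile in the conductor-like model lowers the barrier in 64 of them, leaves it about the same in 21 and raises it in 15; this step is among the 64 with the lower barrier; in SMD acetonitrile lowers this step's barrier.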